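Start with what is on the drawing. In `[CH:8]#[N+:7][CH2-:4]` both carbon ends carry nothing but hydrogen: C8 has one hydrogen and a triple bond to the positively charged N7, and C4 is a methylene end with the formal negative charge. `CC(=O)O[CH:3]=[CH2:5]` is an alkene with two different ends. C3 carries one hydrogen and the oxygen of an acetate group, and C5 is a plain methylene end. That acetate is the one real substituent in the system, and it stands directly on a reacting atom.

The two molecules can meet in two ways, and each way makes two new carbon-carbon bonds. On path 2, drawn as `[CH:8]#[N+:7][CH2-:4].CC(=O)O[CH:3]=[CH2:5]>>CC(=O)O[C@@H:3]1[CH:8]=[N:7][CH2:4][CH2:5]1`, C8-C3 forms and C4-C5 forms. On path 1, drawn as `[CH:8]#[N+:7][CH2-:4].CC(=O)O[CH:3]=[CH2:5]>>CC(=O)O[C@@H:3]1[CH2:4][N:7]=[CH:8][CH2:5]1`, C8-C5 forms and C4-C3 forms. The alkene bond C3-C5 drops to a single bond on both paths. Both products are five-membered rings with a carbon-nitrogen double bond. What differs is where the acetate ends up. In `CC(=O)O[C@@H]1C=NCC1` the carbon bearing the acetate group is joined to the imine carbon, and in `CC(=O)O[C@H]1CC=NC1` it is joined to the ring methylene on nitrogen.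

The forecaster reasoned that C4 would act as the nucleophilic end of the dipole and C8 as the electrophilic end, which is probably mistaken: in a simple nitrile ylide the nucleophilic end is usually the nitrile carbon, here C8. The forecaster reasoned that the acetoxy oxygen would push electron density onto C5 and leave C3 relatively electron-poor. The forecaster reasoned that charge complementarity would then pair C4 with C3 and C8 with C5. The forecaster thought that both partial bonds would be assisted on path 1. It argued that path 2 would pair like with like and lose that help. The forecaster expected that path 1 would have the lower barrier.

For the energies, here the level is ωB97M-V/def2-TZVP//B3LYP-D3(BJ)/def2-SVP in the gas phase, energies are told in electronic energy and a barrier is measured from the separated molecules, save where something else is named. The blind forecast that path 1 would have the lower barrier does not hold: the barrier in electronic energy above the separated molecules at ωB97M-V/def2-TZVP//B3LYP-D3(BJ)/def2-SVP in the gas phase on path 1, 7.4 kcal/mol, and that on path 2, 7.2 kcal/mol, are about the same.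

Now to the saddle points themselves. By bond order is meant the Wiberg bond order in the IAO basis, by charge the IAO charge, at B3LYP-D3(BJ)/def2-SVP. Take path 2: the optimised structure has lengths of 2.39 Å for C8-C3 and 2.44 Å for C4-C5 at the transition state of path 2, and C4-C5 and C8-C3 are about equally far along at the transition state of path 2. Path 1 comes to lengths of 2.38 Å for C8-C5 and 2.45 Å for C4-C3 at the transition state of path 1, and at the transition state of path 1, C8-C5 and C4-C3 are about equally far along. As for where these structures sit along the reaction, the transition state is early in both paths.

Next, the two alkene carbons at those saddle points. Path 2 has C3 with a charge of 0.04 e at the transition state of path 2 and C5 with a charge of -0.35 e. Path 1 has C3 with a charge of 0.00 e at the transition state of path 1 and C5 with a charge of -0.31 e. On the other partner, the two paths are about the same in the charge on C8 and the charge on C4, all at the transition state.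

Now the finished rings: the reaction energy in electronic energy between the separate, relaxed molecules of the two sides at ωB97M-V/def2-TZVP//B3LYP-D3(BJ)/def2-SVP in the gas phase on path 2, -76.1 kcal/mol, is higher than that on path 1, -78.0 kcal/mol. Setting the two barriers side by side, the barrier in electronic energy above the separated molecules at ωB97M-V/def2-TZVP//B3LYP-D3(BJ)/def2-SVP in the gas phase of path 2 and that of path 1 lie 0.2 kcal/mol apart, which counts as about the same. Path 2 and path 1 lie too close to name a winner. A second pair of barrier energies stands beside these: the barrier in electronic energy above the separated molecules at B3LYP-D3(BJ)/def2-SVP in the gas phase on path 1, 4.8 kcal/mol, and that on path 2, 4.8 kcal/mol, are about the same.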